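Which bonds have to be made and which have to be broken, and between which labelled atoms, in the step `O=[C:8]=[CH2:9].C[Si](C)(C)[C:5](C)=[C:2]=O>>C[Si](C)(C)[C@:5]1(C)[C:8](=O)[CH2:9][C:2]1=O`? The step drawn here, read from left to right, is a [2+2] cycloaddition of two ketenes to a cyclobutane-1,3-dione. Two bonds have to be made: C9-C2 and C8-C5. Each joins a carbon of one ketene to a carbon of the other. C9-C8 drops to a single bond, and C5-C2 drops to a single bond; each of these was the carbon-carbon double bond of its ketene, and no connection between two atoms is lost outright. The reactant `[CH2:9]=[C:8]=O` is the unsubstituted ketene: C8 is its central carbon, double-bonded to C9 and to an oxygen atom, and C9 is a methylene end with two hydrogen atoms. The other reactant, `C[C:5](=[C:2]=O)[Si](C)(C)C`, is a disubstituted ketene: C2 is its central carbon, double-bonded to C5 and to an oxygen atom, and C5 carries a methyl group and a trimethylsilyl group. The product `C[C:5]1([Si](C)(C)C)[C:8](=O)[CH2:9][C:2]1=O` has one four-membered ring of carbon atoms. Its two ketone carbons are C8 and C2, and C9 and C5 stand between them. Only the level of the energy changes: the geometries are those of B3LYP-D3(BJ)/def2-SVP; the comparison is of electronic energies in the gas phase; by reaction energy is meant the difference between the separate, relaxed molecules of the two sides. This step's reaction energy is -19.0 kcal/mol at B3LYP/def2-SVP and -26.6 kcal/mol at B3LYP-D3(BJ)/def2-SVP; the shift is -7.6 kcal/mol. Over 52 counted steps of this class, the median shift is -7.3 kcal/mol and eight of ten fall between -7.9 kcal/mol and -5.2 kcal/mol; this step is among those counted and lies inside that span. Given a further step of the class, the class's rule gives its reaction energy at B3LYP-D3(BJ)/def2-SVP as the one at B3LYP/def2-SVP less 7.3 kcal/mol, give or take 2.1 kcal/mol (how far the span above reaches from its median); what the margin covers is the shift's spread among the counted steps, not the error of either level. This step by the rule: -19.0 kcal/mol less 7.3 kcal/mol comes to -26.3 kcal/mol, against -26.6 kcal/mol at B3LYP-D3(BJ)/def2-SVP, 0.3 kcal/mol away, inside the margin.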